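Start with what hangs on the reacting atoms. In the azide `N#CC[N:4]=[N+:8]=[N-:1]`, N4 carries a methylene group that ends in a cyano group, N8 is the middle nitrogen and N1 is the free end. In the alkyne `CN(C)C(=O)[C:2]#[CH:7]`, C2 is bonded to the carbonyl carbon of a dimethylamide group, and C7 bears only a hydrogen. The bonds N4-C7 and N1-C2 form, and the product `CN(C)C(=O)[c:2]1[cH:7][n:4](CC#N)[n:8][n:1]1` has a five-membered ring with the amide group on C2 and the cyanomethyl group on N4.

The forecaster reasoned that the amide group would make the alkyne a better partner for the azide than a plain alkyne. It thought the amide should help less than an ester or a ketone, because its nitrogen would feed electrons into the carbonyl group. The cyanomethyl group was expected to take a little reactivity away from the azide. Bending both partners out of line should also cost energy, so the forecaster expected a barrier somewhat under that of an unactivated pair. For the reaction energy the forecaster reasoned that trading two pi bonds for two sigma bonds in a stable triazole ring should release a great deal of energy.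

A word on the convention: unless something else is named, an energy here is an electronic energy at ωB97M-V/def2-TZVP on geometries from B3LYP-D3(BJ)/def2-SVP in the gas phase, and a barrier is counted from the separated molecules. For the climb to the saddle point the calculation gives a barrier in electronic energy above the separated molecules at ωB97M-V/def2-TZVP//B3LYP-D3(BJ)/def2-SVP in the gas phase that comes to 16.3 kcal/mol. The blind forecast of 21.0 kcal/mol for the barrier in electronic energy above the separated molecules at ωB97M-V/def2-TZVP//B3LYP-D3(BJ)/def2-SVP in the gas phase lies 4.7 kcal/mol over the calculated value. The product side is a -75.9 kcal/mol reaction energy in electronic energy between the separate, relaxed molecules of the two sides at ωB97M-V/def2-TZVP//B3LYP-D3(BJ)/def2-SVP in the gas phase. On that quantity, the blind forecast of -66.0 kcal/mol for the reaction energy in electronic energy between the separate, relaxed molecules of the two sides at ωB97M-V/def2-TZVP//B3LYP-D3(BJ)/def2-SVP in the gas phase lies 9.9 kcal/mol over the calculated value.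

That same saddle point can be quoted in other kinds of energy. For the vibrational ground level, going from electronic energy to electronic energy with zero-point energy at B3LYP-D3(BJ)/def2-SVP in the gas phase moves the barrier, counted from the separated molecules, by 0.7 kcal/mol, which counts as about the same. One step on, going from electronic energy to enthalpy at B3LYP-D3(BJ)/def2-SVP in the gas phase moves the barrier, counted from the separated molecules, by 0.3 kcal/mol, which counts as about the same. Then comes the free energy: going from electronic energy to free energy (harmonic, 1 atm) at B3LYP-D3(BJ)/def2-SVP in the gas phase raises the barrier, counted from the separated molecules, by 12.9 kcal/mol. The treatment of low modes after Grimme gives each vibration an entropy between that of a harmonic oscillator and that of a free rotor, closer to the rotor the softer the vibration is, while zero-point energy and enthalpy stay harmonic. With it the calculation arrives at a barrier in free energy (low modes after Grimme, 1 atm) above the separated molecules at ωB97M-V/def2-TZVP//B3LYP-D3(BJ)/def2-SVP in the gas phase that comes to 30.3 kcal/mol. Changing the standard state leaves a barrier in free energy (low modes after Grimme, 1 M) above the separated molecules at ωB97M-V/def2-TZVP//B3LYP-D3(BJ)/def2-SVP in the gas phase that comes to 28.4 kcal/mol.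

Next the method, on unchanged geometries: with the saddle point and the minima on both sides kept as optimised at B3LYP-D3(BJ)/def2-SVP, the barrier in electronic energy above the separated molecules in the gas phase comes to 11.1 kcal/mol at B3LYP-D3(BJ)/def2-SVP, 14.6 kcal/mol at B3LYP-D3(BJ)/def2-TZVP, 18.7 kcal/mol at ωB97X-D/def2-TZVP and 16.3 kcal/mol at ωB97M-V/def2-TZVP. Within that set, set against B3LYP-D3(BJ)/def2-SVP, B3LYP-D3(BJ)/def2-TZVP//B3LYP-D3(BJ)/def2-SVP raises the barrier, counted from the separated molecules, by 3.5 kcal/mol, both in electronic energy in the gas phase. Likewise, set against B3LYP-D3(BJ)/def2-SVP, ωB97X-D/def2-TZVP//B3LYP-D3(BJ)/def2-SVP raises the barrier, counted from the separated molecules, by 7.6 kcal/mol, both in electronic energy in the gas phase.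

Solvent models come at the end. For the polar medium, going from the gas phase to a conductor-like polarizable continuum model of acetonitrile at B3LYP-D3(BJ)/def2-SVP, in electronic energy, raises the barrier, counted from the separated molecules, by 1.2 kcal/mol, whereas going from the gas phase to the SMD (solvation model based on density) continuum model of acetonitrile at B3LYP-D3(BJ)/def2-SVP, in electronic energy, moves the barrier, counted from the separated molecules, by 0.2 kcal/mol, which counts as about the same. For toluene, going from the gas phase to a conductor-like polarizable continuum model of toluene at B3LYP-D3(BJ)/def2-SVP, in electronic energy, moves the barrier, counted from the separated molecules, by 0.8 kcal/mol, which counts as about the same, and going from the gas phase to the SMD (solvation model based on density) continuum model of toluene at B3LYP-D3(BJ)/def2-SVP, in electronic energy, moves the barrier, counted from the separated molecules, by 0.6 kcal/mol, which counts as about the same.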